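`O=CC[C:3](CC=O)=[O+:8][O-:4].C1CC1C[OH:7]`

Start with what is drawn. C3 carries two identical arms, each a methylene group ending in an aldehyde, and it is double bonded to O8, which holds the formal positive charge. O4 sits on O8 as the terminal oxygen and holds the formal negative charge. The other partner is an alcohol: O7 bears H7 and a cyclopropylmethyl group. The ring in that group has three carbons. The reaction as drawn is `O=CC[C:3](CC=O)=[O+:8][O-:4].C1CC1C[OH:7]>>O=CC[C:3](CC=O)([O:8][OH:4])[O:7]CC1CC1`.

As drawn, from left to right, this step is an addition of the O-H bond of a single water or alcohol molecule across a carbonyl oxide, computed in the gas phase.

C3-O7 forms, O4-H7 forms and O7-H7 breaks, while C3-O8 drops to a single bond. The product has an alkoxy group and a hydroperoxy group on the same carbon, and both aldehyde groups and the ring are drawn unchanged. How high is the saddle point of this step? How far does that figure move with the kind of energy, with the level and with the solvent? Where does the path end?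

Unless the sentence names something else, read every energy as electronic energy at ωB97M-V/def2-TZVP on geometries from B3LYP-D3(BJ)/def2-SVP in the gas phase and every barrier as measured from the complex of the two partners. The calculation finds a barrier that comes to 6.5 kcal/mol above the complex of the two partners, in electronic energy at ωB97M-V/def2-TZVP//B3LYP-D3(BJ)/def2-SVP in the gas phase.

Now the kinds of energy, one at a time. Zero-point energy is the vibrational energy that a molecule retains at absolute zero. With that term included, the step shows a barrier that comes to 5.6 kcal/mol above the complex of the two partners, in electronic energy with zero-point energy at ωB97M-V/def2-TZVP//B3LYP-D3(BJ)/def2-SVP in the gas phase. Enthalpy comes next, with a barrier that comes to 4.9 kcal/mol above the complex of the two partners, in enthalpy at ωB97M-V/def2-TZVP//B3LYP-D3(BJ)/def2-SVP in the gas phase. At B3LYP-D3(BJ)/def2-SVP in the gas phase, enthalpy in place of electronic energy lowers the barrier, counted from the complex of the two partners, by 1.6 kcal/mol. The harmonic treatment of free energy brings a barrier that comes to 7.1 kcal/mol above the complex of the two partners, in free energy (harmonic, 1 atm) at ωB97M-V/def2-TZVP//B3LYP-D3(BJ)/def2-SVP in the gas phase. Treating the low modes after Grimme brings a barrier that comes to 6.6 kcal/mol above the complex of the two partners, in free energy (low modes after Grimme, 1 atm) at ωB97M-V/def2-TZVP//B3LYP-D3(BJ)/def2-SVP in the gas phase. At B3LYP-D3(BJ)/def2-SVP in the gas phase, free energy (low modes after Grimme, 1 atm) in place of electronic energy moves the barrier, counted from the complex of the two partners, by 0.1 kcal/mol: the two values count as about the same. Switching the standard state, the harmonic treatment shows a barrier that comes to 7.1 kcal/mol above the complex of the two partners, in free energy (harmonic, 1 M) at ωB97M-V/def2-TZVP//B3LYP-D3(BJ)/def2-SVP in the gas phase. The Grimme treatment on that standard state shows a barrier that comes to 6.6 kcal/mol above the complex of the two partners, in free energy (low modes after Grimme, 1 M) at ωB97M-V/def2-TZVP//B3LYP-D3(BJ)/def2-SVP in the gas phase.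

Next, the geometries stay put and the level changes. One set of structures, the saddle point and the minima on both sides as optimised at B3LYP-D3(BJ)/def2-SVP, gives a barrier in electronic energy above the complex of the two partners in the gas phase of 8.1 kcal/mol at B3LYP-D3(BJ)/def2-SVP, 7.6 kcal/mol at B3LYP-D3(BJ)/6-31G(d), 5.7 kcal/mol at M06-2X/6-31G(d), 9.6 kcal/mol at ωB97X-D/6-311+G(d,p) and 6.5 kcal/mol at ωB97M-V/def2-TZVP. Three comparisons against the geometry's own level come from that. With B3LYP-D3(BJ)/def2-SVP as the reference, B3LYP-D3(BJ)/6-31G(d)//B3LYP-D3(BJ)/def2-SVP moves the barrier, counted from the complex of the two partners, by no more than 0.5 kcal/mol, in electronic energy in the gas phase: the two values count as about the same. Next, with B3LYP-D3(BJ)/def2-SVP as the reference, M06-2X/6-31G(d)//B3LYP-D3(BJ)/def2-SVP gives a barrier, counted from the complex of the two partners, that is 2.4 kcal/mol lower, in electronic energy in the gas phase. Then, with B3LYP-D3(BJ)/def2-SVP as the reference, ωB97X-D/6-311+G(d,p)//B3LYP-D3(BJ)/def2-SVP gives a barrier, counted from the complex of the two partners, that is 1.5 kcal/mol higher, in electronic energy in the gas phase.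

Solvent comes last, with two models for each of two solvents. The barrier, counted from the complex of the two partners, moves by 0.4 kcal/mol on the way from the gas phase into a conductor-like polarizable continuum model of toluene, at B3LYP-D3(BJ)/def2-SVP, in electronic energy: the two values count as about the same. Next, the barrier, counted from the complex of the two partners, moves by 0.4 kcal/mol on the way from the gas phase into the SMD (solvation model based on density) continuum model of toluene, at B3LYP-D3(BJ)/def2-SVP, in electronic energy: the two values count as about the same. For the other solvent, the barrier, counted from the complex of the two partners, moves by 0.8 kcal/mol on the way from the gas phase into a conductor-like polarizable continuum model of acetonitrile, at B3LYP-D3(BJ)/def2-SVP, in electronic energy: the two values count as about the same. Then, the barrier, counted from the complex of the two partners, moves by 0.8 kcal/mol on the way from the gas phase into the SMD (solvation model based on density) continuum model of acetonitrile, at B3LYP-D3(BJ)/def2-SVP, in electronic energy: the two values count as about the same.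

That leaves the end of the path. The step has a -33.4 kcal/mol reaction energy between the minima at the two ends of the path, in electronic energy at ωB97M-V/def2-TZVP//B3LYP-D3(BJ)/def2-SVP in the gas phase. It also has a -27.3 kcal/mol reaction energy between the minima at the two ends of the path, in electronic energy at B3LYP-D3(BJ)/def2-SVP in the gas phase.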